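Let us start from what is on the board: `C[C:7]([CH:9]=[CH2:3])=[CH2:4]` and `COC(=O)[CH:5]=[CH2:2]`, the same two molecules on every path. In the diene, C7 carries the methyl group, and C3 and C4 are the two methylene ends. In the other partner, C5 carries the ester group and C2 is the methylene end. The fork lies in how these ends pair up. On the meta paths, C3-C2 and C4-C5 form, as in `C[C:7]([CH:9]=[CH2:3])=[CH2:4].COC(=O)[CH:5]=[CH2:2]>>COC(=O)[C@H:5]1[CH2:4][C:7](C)=[CH:9][CH2:3][CH2:2]1`. On the para paths, C3-C5 and C4-C2 form, as in `C[C:7]([CH:9]=[CH2:3])=[CH2:4].COC(=O)[CH:5]=[CH2:2]>>COC(=O)[C@H:5]1[CH2:3][CH:9]=[C:7](C)[CH2:4][CH2:2]1`.

Whichever pairing we draw, C9-C7 rises to a double bond, and C3-C9, C7-C4 and the old double bond between C2 and C5 each drop to a single bond. In the meta product, C4 alone stands between C5 and C7 in the six-membered ring, so one ring carbon separates the carbons that carry the ester and methyl groups. In the para product, C5 and C7 sit across the ring, with C4 and C2 on one side and C3 and C9 on the other.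

Each pairing then comes in two shapes, endo and exo, and that gives us four paths with these products: exo meta, `COC(=O)[C@@H:5]1[CH2:2][CH2:3][CH:9]=[C:7](C)[CH2:4]1`; endo para, `COC(=O)[C@H:5]1[CH2:3][CH:9]=[C:7](C)[CH2:4][CH2:2]1`; endo meta, `COC(=O)[C@H:5]1[CH2:2][CH2:3][CH:9]=[C:7](C)[CH2:4]1`; and exo para, `COC(=O)[C@@H:5]1[CH2:3][CH:9]=[C:7](C)[CH2:4][CH2:2]1`. In each pairing, the endo and exo products are drawn with opposite configuration at C5, but these are mirror images and the hand drawn is arbitrary, since each path gives both enantiomers. At the transition state of every path the reacting atoms form a ring of six atoms, with the diene s-cis.

So what do we want to know? How far have the two new bonds come on each path? Does the pairing or the shape matter for the barrier, and can we separate the four at all? The bond orders are of Wiberg's kind, in the IAO basis, at B3LYP-D3(BJ)/def2-SVP.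

Take the exo meta path. Its saddle point shows C3-C2 at 2.11 Å and C4-C5 at 2.42 Å at the transition state of the exo meta path. Here the two forming bonds have made 35% of their change in bond order on average, and the structure comes to a synchronicity of 0.79 at the transition state of the exo meta path.

Now we move to the other pairing. The optimised structure on the endo para path has C3-C5 at 2.46 Å and C4-C2 at 2.09 Å at the transition state of the endo para path. In this structure the two forming bonds have made 34% of their change in bond order on average, and we read off a synchronicity of 0.73 at the transition state of the endo para path.

Back at the meta pairing, in its endo shape, we find C3-C2 at 2.11 Å and C4-C5 at 2.42 Å at the transition state of the endo meta path. Here the two forming bonds have made 35% of their change in bond order on average, alongside a synchronicity of 0.76 at the transition state of the endo meta path.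

The exo para path remains, and it has C3-C5 at 2.47 Å and C4-C2 at 2.10 Å at the transition state of the exo para path. There the two forming bonds have made 35% of their change in bond order on average, alongside a synchronicity of 0.75 at the transition state of the exo para path.

How high is each barrier? Unless something else is named, an energy here is an electronic energy at ωB97M-V/def2-TZVP on geometries from B3LYP-D3(BJ)/def2-SVP in the gas phase, and a barrier is counted from the separated molecules. We begin with a barrier of 18.4 kcal/mol in electronic energy above the separated molecules at ωB97M-V/def2-TZVP//B3LYP-D3(BJ)/def2-SVP in the gas phase on the exo meta path. Next comes a barrier of 16.8 kcal/mol in electronic energy above the separated molecules at ωB97M-V/def2-TZVP//B3LYP-D3(BJ)/def2-SVP in the gas phase on the endo para path. Then we have a barrier of 17.1 kcal/mol in electronic energy above the separated molecules at ωB97M-V/def2-TZVP//B3LYP-D3(BJ)/def2-SVP in the gas phase on the endo meta path. And we come to a barrier of 17.9 kcal/mol in electronic energy above the separated molecules at ωB97M-V/def2-TZVP//B3LYP-D3(BJ)/def2-SVP in the gas phase on the exo para path.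

Can we separate the two endo paths? The barrier in electronic energy above the separated molecules at ωB97M-V/def2-TZVP//B3LYP-D3(BJ)/def2-SVP in the gas phase of the endo para path and that of the endo meta path lie 0.3 kcal/mol apart, which counts as about the same. The endo para path and the endo meta path lie too close to name a winner. Across all four, the calculation finds a range of 1.6 kcal/mol between the lowest and the highest value of the barrier in electronic energy above the separated molecules at ωB97M-V/def2-TZVP//B3LYP-D3(BJ)/def2-SVP in the gas phase in the series.

Now we set exo beside endo within each pairing. For the meta pairing, the barrier in electronic energy above the separated molecules at ωB97M-V/def2-TZVP//B3LYP-D3(BJ)/def2-SVP in the gas phase on the exo meta path, 18.4 kcal/mol, is higher than that on the endo meta path, 17.1 kcal/mol. For the para pairing, the barrier in electronic energy above the separated molecules at ωB97M-V/def2-TZVP//B3LYP-D3(BJ)/def2-SVP in the gas phase on the exo para path, 17.9 kcal/mol, is higher than that on the endo para path, 16.8 kcal/mol.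

Where do these saddle points stand along the way? The transition state is early in all four paths. And which new bond has come further? At the transition state of the endo meta path, C4-C5 is less advanced than C3-C2. In the para pairing, at the transition state of the endo para path, C4-C2 is further along than C3-C5. In its exo shape, at the transition state of the exo para path, C4-C2 is further along than C3-C5.

What of the two sides of the reaction? In rising order of the reaction energy in electronic energy between the separate, relaxed molecules of the two sides at ωB97M-V/def2-TZVP//B3LYP-D3(BJ)/def2-SVP in the gas phase: the exo meta path, -47.1 kcal/mol, and the endo para path, -46.9 kcal/mol, and the exo para path, -46.9 kcal/mol, and the endo meta path, -46.8 kcal/mol, about the same. Since enantiomers have the same energy, the small gap between the exo meta and endo meta values can only come from the conformers computed.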